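`[CH:8]#[N+:6][O-:4].C1C[C:3](=[O:9])C1>>C1C[C:3]2(C1)[O:4][N:6]=[CH:8][O:9]2`

`C=C[C:8]#[N+:6][O-:4].C1C[C:3](=[O:9])C1>>C=C[C:8]1=[N:6][O:4][C:3]2(CCC2)[O:9]1`

Read from left to right, both reactions drawn here are of one class: each is a 1,3-dipolar cycloaddition of a nitrile oxide to a carbonyl group.

One change separates the two drawings: the group on C8 is a hydrogen atom in the hydrogen member and a vinyl group in the vinyl member. Everything else is shared. The first molecule in each is a nitrile oxide, the chain C8, N6, O4, with C8 triple-bonded to N6, a formal plus on N6 and a formal minus on O4. Its partner in both members is cyclobutanone, a four-membered carbon ring in which C3 carries the carbonyl oxygen O9. Two bonds form: C8-O9 and O4-C3. Nothing is drawn as breaking. C8-N6 goes from a triple to a double bond, and O9-C3 drops to a single bond. Note for later: C8 is itself an atom that gains a bond, so the changed group sits directly on a reacting atom. The vinyl group's own carbon-carbon double bond stays outside the reacting atoms and is drawn intact in its product. Both products are spiro compounds: a five-membered ring of C3, O4, N6, C8 and O9, with N6 double-bonded to C8, and C3 shared with the four-membered ring.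

For either member a barrier is the height above the separated molecules; every barrier below is an electronic energy at B3LYP-D3(BJ)/def2-SVP; at 1.0 kcal/mol or less a gap counts as too close to call; the geometries come from the gas phase for both media. The barriers in the gas phase are 14.4 kcal/mol for the hydrogen member and 9.9 kcal/mol for the vinyl member; the vinyl member's is the lower by 4.5 kcal/mol. In a conductor-like polarizable continuum model of acetonitrile the calculation gives 17.9 kcal/mol for the hydrogen member and 13.7 kcal/mol for the vinyl member, a gap of 4.2 kcal/mol with the vinyl member as the lower. The barriers move by +3.5 kcal/mol for the hydrogen member and by +3.8 kcal/mol for the vinyl member between the gas phase and the conductor-like model of acetonitrile; the gap, the vinyl member's barrier less the hydrogen member's, goes from -4.5 kcal/mol to -4.2 kcal/mol: a move of 0.3 kcal/mol. For the 38 pairs counted in this class, which 39 reactions make up, barriers move by 2.7 kcal/mol in the median, gaps by 0.3 kcal/mol, each taken without its sign; in eight of ten pairs the gap moves by 0.5 kcal/mol at most; of the 33 pairs whose gap is called in the gas phase, the order is kept in the conductor-like model of acetonitrile by 32, turned round by none and too close to call for 1; this pair is among those counted. Where a further pair of the class comes in, what the gap is in the gas phase serves as the estimate in the conductor-like model of acetonitrile, and 0.5 kcal/mol is what eight of ten keep within; a barrier by itself moves by 2.7 kcal/mol in the median, at least twice as far as a gap (0.3 kcal/mol); none of these numbers says how accurate the continuum model is. For this pair the gap's move is 0.3 kcal/mol: within the 0.5 kcal/mol of eight in ten; the pair's order holds: the vinyl member has the lower barrier in the gas phase and in the conductor-like model of acetonitrile.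

How often such an estimate holds was counted on some computed cases of the class; for further cases it may hold less often.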